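The 3-pyridyl member is drawn as `c1cncc(C/[C:8](=[O+:6]/[O-:9])[CH2:2]c2cccnc2)c1>>c1cncc(C/[C:8]([O:6][OH:9])=[CH:2]/c2cccnc2)c1`, and the acetoxymethyl member as `CC(=O)OCC/[C:8]([CH2:2]COC(C)=O)=[O+:6]/[O-:9]>>CC(=O)OCC/[C:8](=[CH:2]/COC(C)=O)[O:6][OH:9]`. Read from left to right, both reactions drawn here are of one class: each is a 1,4-shift of a hydrogen from the syn alkyl group of a carbonyl oxide to its end oxygen.

The reacting core is the same in both reactions. In the 3-pyridyl member and the acetoxymethyl member alike, C8 is the carbon of a carbonyl oxide: it carries a double bond to O6, and O6 is joined to the end oxygen O9. O6 bears the formal positive charge and O9 the formal negative charge. C8 also carries two alkyl arms, and C2, the first carbon of the reacting arm, holds the hydrogen H2. The drawing moves H2 from C2 to O9: the H2-C2 bond breaks and the H2-O9 bond forms. In the same step C2-C8 rises to a double bond and C8-O6 drops to a single bond.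

The one group that is changed sits on C2, an atom that loses a bond to hydrogen and stands next to C8. In the 3-pyridyl member it is a pyridine ring, bonded to C2 through a carbon separated from the ring nitrogen by one further carbon. In the acetoxymethyl member it is a methylene carrying an acetate ester through the ester's single-bonded oxygen. The second arm on C8 is a methylene bearing the same group as C2 does. Each product is a vinyl hydroperoxide, in which C2 keeps the changed group and one remaining hydrogen.

Which barrier is the lower is said only for gaps over 1.0 kcal/mol; the level B3LYP-D3(BJ)/def2-SVP and the gas phase apply to every barrier here; both members' barriers are counted from the reactant at its lowest located minimum; both kinds of energy are computed on one set of geometries, optimised at B3LYP-D3(BJ)/def2-SVP, with the harmonic frequencies from there; to get the zero-point-corrected energy, the harmonic vibrations' zero-point energy is added to the electronic energy. The 3-pyridyl member's barrier stands at 19.7 kcal/mol and the acetoxymethyl member's at 17.3 kcal/mol in electronic energy: the two lie 2.4 kcal/mol apart, and the acetoxymethyl member has the lower barrier. In the zero-point-corrected energy, the 3-pyridyl member has a barrier of 16.6 kcal/mol and the acetoxymethyl member one of 14.4 kcal/mol; the acetoxymethyl member's is the lower by 2.2 kcal/mol. From electronic energy to the zero-point-corrected energy the 3-pyridyl member's barrier moves by -3.1 kcal/mol and the acetoxymethyl member's by -2.9 kcal/mol; with its sign, as the acetoxymethyl member's barrier less the 3-pyridyl member's, the gap reads -2.4 kcal/mol and then -2.2 kcal/mol: a move of 0.2 kcal/mol. Across 82 counted pairs of 38 reactions in this class, a gap moves by 0.2 kcal/mol in the median where a barrier moves by 2.7 kcal/mol (sizes alone), and by 0.4 kcal/mol or less in eight pairs of ten; among the 54 pairs with a called gap in electronic energy the order is the same in the zero-point-corrected energy for 52, the other way round for none and too close to call for 2; the count takes in this pair too. As for a further pair of this class, the estimate of the gap in the zero-point-corrected energy is the gap in electronic energy, to within 0.4 kcal/mol in eight cases of ten; against a gap's 0.2 kcal/mol, a barrier's own median move is 2.7 kcal/mol: twice as much or more; none of these numbers says how accurate the harmonic treatment is. This pair's own move of the gap, 0.2 kcal/mol, lies within the 0.4 kcal/mol that covers eight cases of ten; the order of the two holds, with the acetoxymethyl member the lower in electronic energy as in the zero-point-corrected energy.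

How often such an estimate holds was counted on some computed cases of the class; for further cases it may hold less often.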